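In `C[C:9]#[N+:3][CH-:2][C:6](C(F)(F)F)=[CH2:4]>>C[C:9]1=[N:3][CH:2]=[C:6](C(F)(F)F)[CH2:4]1`, one bond has to be made: C9-C4 forms, and no bond breaks. The drawing also moves bonds that are already there: C9-N3 drops to a double bond, C2-C6 rises to a double bond, and C6-C4 drops to a single bond. In the reactant, C4 is a methylene end and C9 bears the methyl group, while the trifluoromethyl group stands on C6. The reactant is drawn with a formal positive charge on N3 and a formal negative charge on C2. The product is drawn with no formal charges. It is a five-membered ring with one nitrogen in it.

The step drawn here, read from left to right, is a 1,5-electrocyclisation of a C-vinyl nitrile ylide.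

The saddle point and the minima on both sides were optimised at B3LYP-D3(BJ)/def2-SVP in gas phase. Every other level in this discussion is a single point on those same structures. What remains open can be put as three questions. How high does the saddle point lie above the reactant? What does each change of level do to that barrier? And what reaction energy does each level assign to the step?

Unless something else is named, an energy here is an electronic energy at B3LYP-D3(BJ)/def2-SVP in the gas phase, and a barrier is counted from the reactant at its lowest located minimum.

The shifts come before the barriers themselves. Start with the two levels that share a functional name with the geometry's own level and use another basis set. For the first of them, going from B3LYP-D3(BJ)/def2-SVP to B3LYP/6-31G(d)//B3LYP-D3(BJ)/def2-SVP, in electronic energy in the gas phase, moves the barrier, counted from the reactant at its lowest located minimum, by 0.3 kcal/mol, which counts as about the same (this shift includes the effect of dropping the dispersion correction). For the second, going from B3LYP-D3(BJ)/def2-SVP to B3LYP-D3(BJ)/6-31G(d)//B3LYP-D3(BJ)/def2-SVP, in electronic energy in the gas phase, lowers the barrier, counted from the reactant at its lowest located minimum, by 1.2 kcal/mol. Next stands a level with another functional name and another basis set: going from B3LYP-D3(BJ)/def2-SVP to M06-2X/6-311+G(d,p)//B3LYP-D3(BJ)/def2-SVP, in electronic energy in the gas phase, moves the barrier, counted from the reactant at its lowest located minimum, by 0.8 kcal/mol, which counts as about the same. Two levels then return to the basis set of the optimisation under other functional names. For one of them, going from B3LYP-D3(BJ)/def2-SVP to PBE0-D3(BJ)/def2-SVP//B3LYP-D3(BJ)/def2-SVP, in electronic energy in the gas phase, moves the barrier, counted from the reactant at its lowest located minimum, by 0.9 kcal/mol, which counts as about the same. For the other, going from B3LYP-D3(BJ)/def2-SVP to ωB97X-D/def2-SVP//B3LYP-D3(BJ)/def2-SVP, in electronic energy in the gas phase, moves the barrier, counted from the reactant at its lowest located minimum, by 1.0 kcal/mol, which counts as about the same.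

Now the barriers, beginning at the geometry's own level and keeping the same order. The saddle point carries a barrier in electronic energy above the reactant at its lowest located minimum at B3LYP-D3(BJ)/def2-SVP in the gas phase that comes to 13.6 kcal/mol. The first single point gives this saddle point a barrier in electronic energy above the reactant at its lowest located minimum at B3LYP/6-31G(d)//B3LYP-D3(BJ)/def2-SVP in the gas phase that comes to 13.3 kcal/mol. The second gives it a barrier in electronic energy above the reactant at its lowest located minimum at B3LYP-D3(BJ)/6-31G(d)//B3LYP-D3(BJ)/def2-SVP in the gas phase that comes to 12.4 kcal/mol. The third assigns it a barrier in electronic energy above the reactant at its lowest located minimum at M06-2X/6-311+G(d,p)//B3LYP-D3(BJ)/def2-SVP in the gas phase that comes to 12.8 kcal/mol. The fourth assigns it a barrier in electronic energy above the reactant at its lowest located minimum at PBE0-D3(BJ)/def2-SVP//B3LYP-D3(BJ)/def2-SVP in the gas phase that comes to 12.7 kcal/mol. The fifth assigns it a barrier in electronic energy above the reactant at its lowest located minimum at ωB97X-D/def2-SVP//B3LYP-D3(BJ)/def2-SVP in the gas phase that comes to 12.6 kcal/mol.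

The last question concerns the two ends of the step, from the open chain to the ring, in the same order of levels. The geometry's own level has a reaction energy of -42.5 kcal/mol in electronic energy between the separate, relaxed molecules of the two sides at B3LYP-D3(BJ)/def2-SVP in the gas phase. The first single point has a reaction energy of -44.6 kcal/mol in electronic energy between the separate, relaxed molecules of the two sides at B3LYP/6-31G(d)//B3LYP-D3(BJ)/def2-SVP in the gas phase. The second has a reaction energy of -45.2 kcal/mol in electronic energy between the separate, relaxed molecules of the two sides at B3LYP-D3(BJ)/6-31G(d)//B3LYP-D3(BJ)/def2-SVP in the gas phase. The third has a reaction energy of -48.9 kcal/mol in electronic energy between the separate, relaxed molecules of the two sides at M06-2X/6-311+G(d,p)//B3LYP-D3(BJ)/def2-SVP in the gas phase. The fourth has a reaction energy of -49.2 kcal/mol in electronic energy between the separate, relaxed molecules of the two sides at PBE0-D3(BJ)/def2-SVP//B3LYP-D3(BJ)/def2-SVP in the gas phase. The fifth has a reaction energy of -51.2 kcal/mol in electronic energy between the separate, relaxed molecules of the two sides at ωB97X-D/def2-SVP//B3LYP-D3(BJ)/def2-SVP in the gas phase.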